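`Fc1ccc([C:8]#[N+:5][CH2-:6])cc1.C/[CH:7]=[CH:2]\C=O`

Trust the drawing and nothing else for now. Two bonds have to be made, C8-C2 and C6-C7, while C2-C7 drops to a single bond and N5-C8 drops from a triple to a double bond. Each atom deserves a check against the structures. The reaction as drawn is `Fc1ccc([C:8]#[N+:5][CH2-:6])cc1.C/[CH:7]=[CH:2]\C=O>>C[C@@H:7]1[CH2:6][N:5]=[C:8](c2ccc(F)cc2)[C@@H:2]1C=O`.

As drawn, from left to right, this step is a 1,3-dipolar cycloaddition of a nitrile ylide to an alkene.

Start with the left partner. C8 carries the fluorinated aryl ring. N5 stands between C8 and C6, with a triple bond to C8 and a single bond to C6. N5 bears the formal positive charge and C6 the formal negative charge. C6 also holds two hydrogens. In the right partner, C2 and C7 share the double bond. C7 carries a methyl group, C2 a formyl group, and the two groups stand cis as drawn. C6 ends up bonded to C7, and C8 ends up bonded to C2. N5 stays bonded to both C6 and C8. The drawn product is `C[C@@H]1CN=C(c2ccc(F)cc2)[C@@H]1C=O`, with a five-membered ring. The methyl group, the formyl group and the fluorinated aryl ring all stay on it as substituents. That is what a drawing can tell; what happens on the way there it leaves open.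

Terms come before numbers. The setting, unless another is named: electronic energy, B3LYP-D3(BJ)/def2-SVP, the gas phase, with a barrier measured from the complex of the two partners. Bond orders are Wiberg bond orders in the IAO basis and charges are IAO charges.

What separates C8 from C2, and C6 from C7, at a point on the climb? Once 25% of the stretch of the path in which the bonds change lies behind, the electronic energy at B3LYP-D3(BJ)/def2-SVP in the gas phase has come to 4.2 kcal/mol above the complex of the two partners; C8-C2 measures 2.62 Å (bond order 0.11), C6-C7 measures 2.49 Å (0.21).

Where does the transition state lie? 31% of the stretch of the path in which the bonds change lies before the transition state. How high does it stand? The calculation gives a barrier of 4.3 kcal/mol above the complex of the two partners, in electronic energy at B3LYP-D3(BJ)/def2-SVP in the gas phase, beside a barrier of 6.1 kcal/mol above the complex of the two partners, in electronic energy at ωB97M-V/def2-TZVP//B3LYP-D3(BJ)/def2-SVP in the gas phase.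

How far have the bonds come there? Judged by how far the bond changes have come at the transition state, 21% on average (under 40% early, over 60% late), the transition state is early; the per cent of the stretch says where it lies on the way, which is another measure. Along the path the bonds change in one stage. The carbonyl group on C2 is s-trans in the transition state.

And what do C8-C2 and C6-C7 measure on the product side of the transition state? Once 74% of the stretch of the path in which the bonds change lies behind, the electronic energy at B3LYP-D3(BJ)/def2-SVP in the gas phase has come to 23.1 kcal/mol below the complex of the two partners; C8-C2 measures 2.14 Å (bond order 0.62), C6-C7 measures 1.65 Å (0.90).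

The path goes on beyond the point at 74% of that stretch: the energy there is still 36.7 kcal/mol above the minimum at the product end of the path. The step has a reaction energy that comes to -59.8 kcal/mol between the minima at the two ends of the path, in electronic energy at B3LYP-D3(BJ)/def2-SVP in the gas phase. With the geometries unchanged, a better level, ωB97M-V/def2-TZVP, gives this step a reaction energy of -69.5 kcal/mol.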